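Let us put the step on the board: `C[C:5]1=[CH:4][CH:6]=[CH:9]C1.CC(=O)[C:7]#[CH:2]>>CC(=O)[C:7]1=[CH:2][C@H:9]2C[C@:5]1(C)[CH:4]=[CH:6]2`. Look at what sits on the reacting atoms. C5 carries a methyl group and belongs to a five-membered ring, where one methylene carbon links it to C9. C4, C6 and C9 each carry a single hydrogen. In the other partner, C7 carries an acetyl group and C2 carries a hydrogen. So the methyl-bearing ring carbon meets the acetyl-bearing alkyne carbon. C5-C7 is one new bond and C9-C2 is the other new bond. C4-C6 rises to a double bond, while C5-C4 drops to a single bond and C6-C9 drops to a single bond. C7-C2 is drawn triple on the left and double on the right.

As drawn, from left to right, this step is a Diels-Alder reaction with an alkyne as the dienophile.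

Turning an acyl group about its bond to the alkyne carbon can give more than one saddle point, and only one of them is given here, so its barrier is not shown to be the lowest; in a check of twelve reactions of ester and ketone alkynes (b3lyp-d3bj with def2-svp, three starts each, one group turned) two or three were found, the next about as high as the lowest on ten.

What should we make of this from the drawing alone? The forecaster reasoned that the five-membered ring would lock the diene in shape, so that no conformational price would be paid. It reasoned that the acetyl group would lower the empty orbital of the alkyne and that the methyl group would raise the filled orbital of the diene. The forecaster judged that C5 would become a quaternary bridgehead next to the acetyl-bearing carbon, and that this would lift the barrier above that of the unsubstituted parent pairing. For the overall energy, the forecaster argued that two sigma bonds would replace two pi bonds, and that an alkyne partner would release energy beyond that of an alkene. It expected the bridge and a loss of the acetyl group's conjugation to give some of that back, but it was mistaken about that loss, as the acetyl group stays conjugated with the C7-C2 double bond in the product.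

Now we turn to the calculation. Here the level is ωB97M-V/def2-TZVP//B3LYP-D3(BJ)/def2-SVP in the gas phase, energies are told in electronic energy and a barrier is measured from the separated molecules, save where something else is named. For the climb to the saddle point, the calculation gives a 13.4 kcal/mol barrier at ωB97M-V/def2-TZVP//B3LYP-D3(BJ)/def2-SVP in the gas phase, in electronic energy, above the separated molecules. The blind forecast of 17.0 kcal/mol for the barrier in electronic energy above the separated molecules at ωB97M-V/def2-TZVP//B3LYP-D3(BJ)/def2-SVP in the gas phase was 3.6 kcal/mol too high.

Next we keep the structures and change the method. Running along the board, level after level on the same structures (the saddle point and the minima on both sides, from B3LYP-D3(BJ)/def2-SVP), the barrier in electronic energy above the separated molecules in the gas phase reads 5.1 kcal/mol at B3LYP-D3(BJ)/def2-SVP, 3.7 kcal/mol at B3LYP-D3(BJ)/6-31G(d), 12.6 kcal/mol at M06-2X/def2-TZVP, 3.2 kcal/mol at PBE0-D3(BJ)/def2-SVP and 13.4 kcal/mol at ωB97M-V/def2-TZVP. We can also take each change on its own. For the smaller basis, from B3LYP-D3(BJ)/def2-SVP to B3LYP-D3(BJ)/6-31G(d)//B3LYP-D3(BJ)/def2-SVP the barrier, counted from the separated molecules, falls by 1.4 kcal/mol; both barriers are in electronic energy in the gas phase. Another step across the board is this one: from B3LYP-D3(BJ)/def2-SVP to M06-2X/def2-TZVP//B3LYP-D3(BJ)/def2-SVP the barrier, counted from the separated molecules, rises by 7.5 kcal/mol; both barriers are in electronic energy in the gas phase. Third comes the change of functional at the same basis: from B3LYP-D3(BJ)/def2-SVP to PBE0-D3(BJ)/def2-SVP//B3LYP-D3(BJ)/def2-SVP the barrier, counted from the separated molecules, falls by 1.9 kcal/mol; both barriers are in electronic energy in the gas phase.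

We change the medium last. At B3LYP-D3(BJ)/def2-SVP, in electronic energy, a conductor-like polarizable continuum model of acetonitrile in place of the gas phase moves the barrier, counted from the separated molecules, by 0.3 kcal/mol: the two values count as about the same. With the second model of that solvent, at B3LYP-D3(BJ)/def2-SVP, in electronic energy, the SMD (solvation model based on density) continuum model of acetonitrile in place of the gas phase moves the barrier, counted from the separated molecules, by 0.4 kcal/mol: the two values count as about the same. At B3LYP-D3(BJ)/def2-SVP, in electronic energy, a conductor-like polarizable continuum model of toluene in place of the gas phase moves the barrier, counted from the separated molecules, by 0.0 kcal/mol: the two values count as about the same. The companion entry on our board runs alike: at B3LYP-D3(BJ)/def2-SVP, in electronic energy, the SMD (solvation model based on density) continuum model of toluene in place of the gas phase moves the barrier, counted from the separated molecules, by 0.9 kcal/mol: the two values count as about the same.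

Where does the step lead? We write down a -34.4 kcal/mol reaction energy at ωB97M-V/def2-TZVP//B3LYP-D3(BJ)/def2-SVP in the gas phase, in electronic energy, between the minima at the two ends of the path. We also have a -32.5 kcal/mol reaction energy at B3LYP-D3(BJ)/def2-SVP in the gas phase, in electronic energy, between the minima at the two ends of the path. The last entry is a -39.6 kcal/mol reaction energy at ωB97M-V/def2-TZVP//B3LYP-D3(BJ)/def2-SVP in the gas phase, in electronic energy, between the separate, relaxed molecules of the two sides. The blind forecast of -37.0 kcal/mol for the reaction energy in electronic energy between the separate, relaxed molecules of the two sides at ωB97M-V/def2-TZVP//B3LYP-D3(BJ)/def2-SVP in the gas phase was 2.6 kcal/mol too high.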